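Groups on the reacting atoms, as drawn in `[CH3:7][OH:9].CC(C)(c1cccc(Cl)c1)[CH:4]=[O:6]>>[CH2:7]=[O:9].CC(C)(c1cccc(Cl)c1)[CH2:4][OH:6]`: C7 is the methyl carbon of methanol, with O9 on it and H9 on O9, and C4 is the aldehyde carbon, double-bonded to O6, with one hydrogen of its own and a neighbouring carbon that carries two methyl groups and a chlorophenyl ring. The step drawn here, read from left to right, is an uncatalysed transfer of two hydrogens from an alcohol to a carbonyl group. The alcohol is methanol, `[CH3:7][OH:9]`, and the carbonyl partner is the aldehyde `CC(C)([CH:4]=[O:6])c1cccc(Cl)c1`, whose chlorine stands meta to the ring's link to the carbon next to C4. H7 passes from C7 to C4: H7-C7 breaks and H7-C4 forms. H9 passes from O9 to O6: O9-H9 breaks and H9-O6 forms. C7-O9 rises to a double bond. The product on that side is formaldehyde, `[CH2:7]=[O:9]`. C4-O6 drops to a single bond. The product on the other side is the alcohol `CC(C)([CH2:4][OH:6])c1cccc(Cl)c1`, where C4 carries the former H7, its original hydrogen and O6, and O6 carries the former H9. Barriers are heights above the separated molecules; a solvent model enters by single points alone, on the geometries optimised in the gas phase; the barriers told here are electronic energies, all at B3LYP-D3(BJ)/def2-SVP. This step's barrier stands at 21.5 kcal/mol in the gas phase and at 23.6 kcal/mol in a conductor-like polarizable continuum model of acetonitrile: a change of +2.1 kcal/mol. With 249 steps of this class counted, a median shift of +2.4 kcal/mol is found, and a span of +1.7 kcal/mol to +3.0 kcal/mol for eight of ten; this step, itself counted, lies within that span. Should a further step of the class come up, add 2.4 kcal/mol to its barrier in the gas phase to estimate the one in the conductor-like model of acetonitrile; the margin that goes with the estimate is 0.7 kcal/mol, the span's greatest distance from the median; no error of a continuum model is in that margin, only the spread of the shift. Carried out on this step, the rule gives 21.5 kcal/mol plus 2.4 kcal/mol, that is 23.9 kcal/mol; the calculation in the conductor-like model of acetonitrile gives 23.6 kcal/mol; the two lie 0.3 kcal/mol apart, inside the margin; had nothing been added, 2.1 kcal/mol would lie between the two. With the geometries unchanged, a better level, ωB97M-V/def2-TZVP, gives this step a gas-phase barrier of 30.5 kcal/mol.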